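Student: When people quote "the barrier" of a step like this one, which number do they mean?

Tutor: Start with what the drawing shows: `C[C:3](=O)[N:2](C)/[C:5](C)=[N:7]/c1ccc(Cl)cc1>>C[C:3](=O)[N:7](c1ccc(Cl)cc1)/[C:5](C)=[N:2]/C`. On the left, N2 carries a methyl group and the acyl carbon C3, which bears a methyl group and a carbonyl oxygen of its own. N7 carries the para-chlorophenyl ring, and C5, with its methyl group, stands between the two nitrogens. On the right, C3 sits on N7, and N2 keeps its methyl group and C5. C3-N7 forms and C3-N2 breaks in the same step. N2-C5 rises to a double bond, and C5-N7 drops to a single bond. As drawn, from left to right, this step is a 1,3-shift of an acyl group between the two nitrogens of an amidine.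

Several numbers can carry the name of barrier, all for one saddle point. How high does that saddle point stand above the reactant? How far does the height move from one kind of energy to the next? And how far from one level to another?

What follows is electronic energy at ωB97M-V/def2-TZVP on geometries from B3LYP-D3(BJ)/def2-SVP in the gas phase wherever nothing else is named, with each barrier counted from the reactant at its lowest located minimum. On that footing the calculation finds a barrier in electronic energy above the reactant at its lowest located minimum at ωB97M-V/def2-TZVP//B3LYP-D3(BJ)/def2-SVP in the gas phase that comes to 32.9 kcal/mol.

Now walk through the kinds of energy, one at a time, starting from that bare electronic value. The first stop is a barrier in electronic energy with zero-point energy above the reactant at its lowest located minimum at ωB97M-V/def2-TZVP//B3LYP-D3(BJ)/def2-SVP in the gas phase that comes to 31.0 kcal/mol. The second stop is a barrier in enthalpy above the reactant at its lowest located minimum at ωB97M-V/def2-TZVP//B3LYP-D3(BJ)/def2-SVP in the gas phase that comes to 31.1 kcal/mol. Free energy comes next, with a barrier in free energy (harmonic, 1 atm) above the reactant at its lowest located minimum at ωB97M-V/def2-TZVP//B3LYP-D3(BJ)/def2-SVP in the gas phase that comes to 30.9 kcal/mol. The treatment of low modes after Grimme gives each vibration an entropy between that of a harmonic oscillator and that of a free rotor, closer to the rotor the softer the vibration, while zero-point energy and enthalpy stay harmonic. Treated this way, the saddle point has a barrier in free energy (low modes after Grimme, 1 atm) above the reactant at its lowest located minimum at ωB97M-V/def2-TZVP//B3LYP-D3(BJ)/def2-SVP in the gas phase that comes to 30.7 kcal/mol. The standard state is the last stop on this walk. The harmonic treatment there brings a barrier in free energy (harmonic, 1 M) above the reactant at its lowest located minimum at ωB97M-V/def2-TZVP//B3LYP-D3(BJ)/def2-SVP in the gas phase that comes to 30.9 kcal/mol. The treatment of low modes there brings a barrier in free energy (low modes after Grimme, 1 M) above the reactant at its lowest located minimum at ωB97M-V/def2-TZVP//B3LYP-D3(BJ)/def2-SVP in the gas phase that comes to 30.7 kcal/mol.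

Now keep the geometries and change only the level. On the geometries optimised at B3LYP-D3(BJ)/def2-SVP, the saddle point's and those of the minima on both sides, the barrier in electronic energy above the reactant at its lowest located minimum in the gas phase comes to 31.7 kcal/mol at B3LYP-D3(BJ)/def2-SVP, 32.3 kcal/mol at B3LYP-D3(BJ)/6-31G(d), 34.5 kcal/mol at M06-2X/def2-TZVP and 32.9 kcal/mol at ωB97M-V/def2-TZVP. Two of these can be read against the level of the geometries themselves. For the first pair, set against B3LYP-D3(BJ)/def2-SVP, B3LYP-D3(BJ)/6-31G(d)//B3LYP-D3(BJ)/def2-SVP moves the barrier, counted from the reactant at its lowest located minimum, by 0.6 kcal/mol, which counts as about the same, both in electronic energy in the gas phase. For the second pair, set against B3LYP-D3(BJ)/def2-SVP, M06-2X/def2-TZVP//B3LYP-D3(BJ)/def2-SVP raises the barrier, counted from the reactant at its lowest located minimum, by 2.8 kcal/mol, both in electronic energy in the gas phase.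

Where does the step lead? The step carries a 5.3 kcal/mol reaction energy in electronic energy between the minima at the two ends of the path at B3LYP-D3(BJ)/def2-SVP in the gas phase. It also carries a 3.8 kcal/mol reaction energy in electronic energy between the minima at the two ends of the path at ωB97M-V/def2-TZVP//B3LYP-D3(BJ)/def2-SVP in the gas phase.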